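Bonds to track, by label, in `Fc1ccccc1[C:1](=[O:5])[SiH3:9]>>Fc1ccccc1[C:1][O:5][SiH3:9]`: Si9-O5 has to form and Si9-C1 has to break. As drawn, from left to right, this step is a 1,2-shift of silicon from carbon to oxygen in an acylsilane.

Notes on the left side: `[O:5]=[C:1]([SiH3:9])c1ccccc1F` is one neutral molecule, an acylsilane. C1 is a carbonyl carbon, double-bonded to O5 and single-bonded to Si9, with its third neighbour a carbon of an aromatic ring. Si9 carries three hydrogens. O5 is terminal here, bonded to C1 alone, and it stands two bonds from Si9 by way of C1. The ring has a fluorine on the carbon next to the one holding C1, an ortho relationship as drawn.

Now the right side: `Fc1ccccc1[C:1][O:5][SiH3:9]` is again one neutral molecule, a siloxycarbene. O5 bridges C1 and Si9, with a single bond to each. C1-O5 drops to a single bond. With Si9-C1 gone, C1 has two neighbours, O5 and the ring carbon, and it carries no hydrogen, which makes it a divalent carbene carbon; no formal charge is drawn on it. Si9 still has four bonds, and the fourth is now the new bond to O5. One bond forms and one breaks, and both involve Si9.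

The class is one in which one molecule becomes another; the two reaction energies told here are taken between the reactant and the product, each at its lowest located minimum, as the product side's energy less the reactant side's; energies, geometries and harmonic frequencies alike come from B3LYP-D3(BJ)/def2-SVP, gas phase; each species counts as an ideal gas at 1 atm, 298.15 K. The correction of this step is -0.7 kcal/mol: its reaction energy is 34.7 kcal/mol in electronic energy and 34.0 kcal/mol in free energy. The entropy term alone comes to -0.4 kcal/mol: as many molecules leave as entered, and what changes is mostly vibration; zero-point energy and thermal enthalpy make up the other -0.3 kcal/mol of the correction. For the 14,077 computed steps of whatever class in which one molecule becomes another, the largest with 26 non-hydrogen atoms, the middle one of the corrections is 0.0 kcal/mol; four in five stay between -1.7 kcal/mol and +2.8 kcal/mol; for any such step of a class not counted here the electronic reaction energy stands as the estimate; margin 2.8 kcal/mol. Narrowed to this class (105 counted steps) the median correction is -0.8 kcal/mol and four in five fall between -1.5 kcal/mol and -0.1 kcal/mol; this step's own correction lies inside that range. The finer rule puts the reaction energy in free energy of a further step of the class at its electronic reaction energy less 0.8 kcal/mol, margin 0.7 kcal/mol, as far as that range reaches from the median; a margin here is on the correction alone, not on the reaction energy's own accuracy. On this step the coarser rule adds nothing: 34.7 kcal/mol against 34.0 kcal/mol computed, 0.7 kcal/mol apart, inside the coarser rule's margin of 2.8 kcal/mol. With the class known, 34.7 kcal/mol less 0.8 kcal/mol comes to 33.9 kcal/mol, which leaves 0.1 kcal/mol to the computed 34.0 kcal/mol, inside the class's margin of 0.7 kcal/mol; of the two the class's rule lands nearer.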